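Here is the molecule for this note: `FC(F)([c:2]1ccc[cH:3][c:8]1-[c:1]1[c:6](-[c:7]2scc[cH:4]2)ncn[cH:10]1)[F:9]`. Begin at the far end, at the thiophene. Its C7 sits beside the ring sulfur, with C4 on the other side, and carries the bond C6-C7 out to a pyrimidine. From C6 that ring runs one way through a nitrogen, a carbon and a second nitrogen to C10, and the other way straight to C1. C10 and C1 are bonded, which closes the ring. At C1 we reach the bond C8-C1, the moving part, and C8 belongs to a benzene ring, where it stands between C2 and C3. Both geometries and energies are those of a neural network potential, OrbMol v2. Look now at what that bond carries, with a ring at each end. What happens here is a turn around the bond between two aromatic rings, through the plane. Next to the axis, C2 bears a trifluoromethyl group, C3 bears a hydrogen, C6 bears an aryl ring and C10 bears a hydrogen.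

The drawing leaves several things open. How far do the rings sit from one plane at each stage? Which atoms meet on the way through? Does the thiophene stay still meanwhile? What does the passage cost, and do the start and the end differ in energy?

At the top C2 faces C10 and C3 faces C6. The twist of one ring against the other is about 80° at the outset, 3° at the top and about 85° at the finish. The torsion angle C2-C8-C1-C6 is 177° at the top. C8-C1 is 1.49 Å at the outset, 1.51 Å at the top and 1.49 Å at the finish. At the top, where C2 meets C10, F9···H10 is down to 2.03 Å. Where C3 passes C6, H3···C7 closes to 2.14 Å at the top. The group joined through C6-C7 turns as well. The potential mimics ωB97M-V with def2-TZVPD. Now for the energies of this passage. Counting starts at the starting minimum, in gas-phase electronic energy, unless said otherwise. The turn carries a barrier of 21.7 kcal/mol in electronic energy. A single initial conformer underlies the barrier. The same turn carries 22.9 kcal/mol as the free energy of activation at 298 K (low modes treated after Grimme). End minus start is 0.3 kcal/mol in electronic energy, too little to call one the lower. The free energy of the step at 298 K comes to 0.2 kcal/mol. A second flat form, C2 beside C6, was left out.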